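`Cl/[CH:6]=[CH:5]/[CH:1]=[CH2:8].O=C(C(F)(F)F)[C:2]1=[CH:4]CCC1`

Two new bonds to make, C8-C2 and C6-C4, in this step: `Cl/[CH:6]=[CH:5]/[CH:1]=[CH2:8].O=C(C(F)(F)F)[C:2]1=[CH:4]CCC1>>O=C(C(F)(F)F)[C@@:2]12CCC[C@@H:4]1[C@H:6](Cl)[CH:5]=[CH:1][CH2:8]2`. Going round the drawing: C8 is the methylene end of the four-carbon chain and C6 is its other end, carrying the chlorine. C2 and C4 are the two carbons of the double bond in the five-membered ring. C2 also carries the carbonyl group with the trifluoromethyl group on it, and C4 carries one hydrogen. Along the chain, C8-C1 drops to a single bond, C5-C6 drops to a single bond and C1-C5 rises to a double bond. In the five-membered ring, C2-C4 drops to a single bond. In the product, a new six-membered ring runs through C2, C4, C6, C5, C1 and C8, and it shares C2-C4 with the five-membered ring.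

The step drawn here, read from left to right, is a Diels-Alder reaction. The ring that holds the reacting double bond sits under the diene's two inner atoms, and the group on that ring's reacting carbon points away from them.

The saddle point and the minima on both sides were optimised at B3LYP-D3(BJ)/def2-SVP. At that saddle point the reacting atoms form a ring of six atoms, and the carbonyl group on C2 is s-cis, with its oxygen on the same side of its bond to C2 as the double bond C2-C4. Open questions for later me: how high is the barrier at the level of the optimisation, and how far does that number differ at the other levels? What do those levels give for the reaction energy?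

What follows is electronic energy at B3LYP-D3(BJ)/def2-SVP in the gas phase, with each barrier counted from the separated molecules, wherever nothing else is named. The calculation gives the step a barrier of 9.8 kcal/mol at B3LYP-D3(BJ)/def2-SVP in the gas phase, in electronic energy, above the separated molecules. The reaction as a whole comes with a -40.0 kcal/mol reaction energy at B3LYP-D3(BJ)/def2-SVP in the gas phase, in electronic energy, between the separate, relaxed molecules of the two sides.

The other levels are single-point energies on the structures from that optimisation. I take the two levels that share a basis set, then the one with the basis set of the optimisation.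

Start with M06-2X/def2-TZVP. The step now shows a barrier of 17.5 kcal/mol at M06-2X/def2-TZVP//B3LYP-D3(BJ)/def2-SVP in the gas phase, in electronic energy, above the separated molecules. Beside it stands a -38.6 kcal/mol reaction energy at M06-2X/def2-TZVP//B3LYP-D3(BJ)/def2-SVP in the gas phase, in electronic energy, between the separate, relaxed molecules of the two sides. With B3LYP-D3(BJ)/def2-SVP as the reference, M06-2X/def2-TZVP//B3LYP-D3(BJ)/def2-SVP gives a barrier, counted from the separated molecules, that is 7.7 kcal/mol higher, in electronic energy in the gas phase.

Next, ωB97M-V/def2-TZVP. Here the step carries a barrier of 17.7 kcal/mol at ωB97M-V/def2-TZVP//B3LYP-D3(BJ)/def2-SVP in the gas phase, in electronic energy, above the separated molecules. The whole reaction comes with a -41.8 kcal/mol reaction energy at ωB97M-V/def2-TZVP//B3LYP-D3(BJ)/def2-SVP in the gas phase, in electronic energy, between the separate, relaxed molecules of the two sides. With B3LYP-D3(BJ)/def2-SVP as the reference, ωB97M-V/def2-TZVP//B3LYP-D3(BJ)/def2-SVP gives a barrier, counted from the separated molecules, that is 7.9 kcal/mol higher, in electronic energy in the gas phase.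

Then ωB97X-D/def2-SVP. For the same saddle point I note a barrier of 13.9 kcal/mol at ωB97X-D/def2-SVP//B3LYP-D3(BJ)/def2-SVP in the gas phase, in electronic energy, above the separated molecules. The two sides of the reaction are separated by a -48.0 kcal/mol reaction energy at ωB97X-D/def2-SVP//B3LYP-D3(BJ)/def2-SVP in the gas phase, in electronic energy, between the separate, relaxed molecules of the two sides. With B3LYP-D3(BJ)/def2-SVP as the reference, ωB97X-D/def2-SVP//B3LYP-D3(BJ)/def2-SVP gives a barrier, counted from the separated molecules, that is 4.1 kcal/mol higher, in electronic energy in the gas phase.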